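Which bonds have to be made and broken in `C[C:7](C)=[C:5]=O.COC[C:4]#[CH:6]>>COC[C:4]1=[CH:6][C:5](=O)[C:7]1(C)C`?

The step drawn here, read from left to right, is a [2+2] cycloaddition of a ketene with an alkyne to a cyclobutenone.

Two bonds form, C7-C4 and C5-C6, and each joins an atom of the ketene to an atom of the alkyne. No bond breaks outright. C7-C5 drops to a single bond, and C6-C4, triple on the left, is double on the right.

The left side has two molecules. The ketene `C[C:7](C)=[C:5]=O` is a chain of C7, C5 and oxygen with two cumulated double bonds: C7 bears two methyl groups and C5 bears nothing but its oxygen. The alkyne `[CH:6]#[C:4]COC` has a hydrogen on C6, its chain end, and a methoxymethyl group on C4. The product `COC[C:4]1=[CH:6][C:5](=O)[C:7]1(C)C` is a single molecule with one ring of four carbon atoms. The two new bonds are ring bonds, and C7-C5 and C6-C4 are its other two sides. On the product side, the two methyl groups stand on C7, next to the carbonyl carbon C5; the methoxymethyl group stands on C4, the alkene carbon bonded to C7; the hydrogen stands on C6, next to C5.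

The comparison is of electronic energies in the gas phase; reaction energies are differences between the separate, relaxed molecules of the two sides; the two levels differ in how the energy is computed, not in the structures: the geometries are those of B3LYP-D3(BJ)/def2-SVP.

For this step the calculation gives a reaction energy of -47.9 kcal/mol at B3LYP-D3(BJ)/def2-SVP and of -40.1 kcal/mol at B3LYP-D3(BJ)/def2-TZVP; that is a shift of +7.8 kcal/mol.

For this class (76 counted steps), shifts run from +5.9 kcal/mol to +8.0 kcal/mol in eight cases of ten, with a median of +7.1 kcal/mol; this step is among those counted and lies inside that span.

As to a further step of the class, the estimate of the reaction energy at B3LYP-D3(BJ)/def2-TZVP is the value at B3LYP-D3(BJ)/def2-SVP plus 7.1 kcal/mol, with a margin of 1.2 kcal/mol, as far as that span reaches from the median; such a margin covers the move from one level to the other and says nothing of the error left at the second.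

This step by the rule: -47.9 kcal/mol plus 7.1 kcal/mol comes to -40.8 kcal/mol; at B3LYP-D3(BJ)/def2-TZVP the calculation gives -40.1 kcal/mol, a gap of 0.7 kcal/mol, inside the margin.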